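The forecaster pictured the step as an insertion of a dipolar molecule into a carbon-hydrogen bond of a plain alkane. The forecaster reasoned that the alkane bears no group that would weaken or polarise that bond. It reasoned that the two ends of the dipolar molecule would have to close on carbon and hydrogen in a single cyclic arrangement.

From there the forecaster argued toward the barrier. It thought that the two ends sit at a fixed separation and that the hydrogen would have to travel a long way. The demanding cyclic arrangement was expected to outweigh the energy released by the reaction, so the forecaster expected a demanding climb.

The forecaster guessed that the breaking bond to hydrogen would be stretched appreciably at the saddle point. It expected the new carbon-carbon contact to be still long there. On position, the forecaster concluded that the transition state would be central.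

Which molecule is which? As the structures are drawn, partner A is `[H]/[N:5]=[NH+:1]\[C-:7](C)O`, which bears N1, N5 and C7, and partner B is `C[CH3:2]`, which bears C2 and H2. In the labelled reaction `[H]/[N:5]=[NH+:1]\[C-:7](C)O.C[CH3:2]>>C[C:7](O)([NH:1][NH2:5])[CH2:2]C` the bond C7-C2 forms, N5-H2 forms and C2-H2 breaks. The product `C[CH2:2][C:7](C)(O)[NH:1][NH2:5]` carries at C7 a methyl group, a hydroxyl group, the ethyl group made from partner B and the chain of two nitrogen atoms.

What does the saddle point look like? It is a true one, with a single imaginary frequency of 1184i cm-1. In that motion C2-H2 makes up 54% of the stretching of the three forming and breaking bonds in the imaginary mode, and N5-H2 makes up 45% of the stretching of the three forming and breaking bonds in the imaginary mode. The carbon-carbon contact comes next.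

How long is the contact between the two carbon atoms? The optimised structure has a C7-C2 distance of 2.56 Å at the transition state, against a C7-C2 distance of 1.55 Å at the product end of the path. On this length, the blind forecast of 2.20 Å for C7-C2 at the transition state was 0.36 Å too short.

How stretched is the bond of partner B to its hydrogen? It begins with a C2-H2 distance of 1.10 Å at the reactant end of the path, and the saddle point shows a C2-H2 distance of 1.49 Å at the transition state. The forecast of 1.35 Å for C2-H2 was 0.14 Å too short, which counts as a hit. The hydrogen is meanwhile found with an N5-H2 distance of 1.24 Å.

How much does each partner pay to reach that shape? A word on conventions is needed here: what follows is electronic energy at M06-2X/def2-TZVP on geometries from B3LYP-D3(BJ)/def2-SVP in the gas phase wherever nothing else is named, with each barrier counted from the complex of the two partners. In the calculation, the electronic distortion energy of partner B at B3LYP-D3(BJ)/def2-SVP in the gas phase, 38.6 kcal/mol, is larger than that of partner A, 23.4 kcal/mol. Set against these costs is an electronic interaction energy of -30.9 kcal/mol between the two distorted partners at the transition state at B3LYP-D3(BJ)/def2-SVP in the gas phase.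

How high is the climb? Counted from the free molecules, the geometry level gives a 31.1 kcal/mol barrier in electronic energy above the separated molecules at B3LYP-D3(BJ)/def2-SVP in the gas phase. The refined energies yield a 38.8 kcal/mol barrier in electronic energy above the complex of the two partners at M06-2X/def2-TZVP//B3LYP-D3(BJ)/def2-SVP in the gas phase. As to the height, the blind forecast of 42.0 kcal/mol for the barrier in electronic energy above the complex of the two partners at M06-2X/def2-TZVP//B3LYP-D3(BJ)/def2-SVP in the gas phase was 3.2 kcal/mol too high.

What lies at the other end? The path ends with a -33.8 kcal/mol reaction energy in electronic energy between the minima at the two ends of the path at M06-2X/def2-TZVP//B3LYP-D3(BJ)/def2-SVP in the gas phase.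

How far have the bonds come at the top? For the measures used, the bond orders are of Wiberg's kind, in the IAO basis and the charges are IAO charges, at B3LYP-D3(BJ)/def2-SVP. By that measure N5-H2 has covered 57% of the way to its product bond order at the transition state, and C2-H2 has covered 57% of the way to its product bond order. For the carbon-carbon bond, C7-C2 has covered 30% of the way to its product bond order. Over the set, on average the three forming and breaking bonds stand at 48% of their change in bond order. Regarding the place of the saddle point along the path, the blind forecast that the transition state would be central holds: the transition state is central.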